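Groups at the reacting atoms, read off `C[C:1](=[O:9])[C:6](c1cccnc1)=[C:5]=[O:2].C1C[C:7](=[O:4])C1>>C[C:1]1=[C:6](c2cccnc2)[C:5](=[O:2])[O:4][C:7]2(CCC2)[O:9]1`: in `C[C:1](=[O:9])[C:6](=[C:5]=[O:2])c1cccnc1`, C1 is a ketone carbon carrying a methyl group and the oxygen O9. C6, right next to it, carries a pyridine ring and is tied by a double bond to C5, the middle carbon of the ketene unit, whose other double bond goes to O2. So the acetyl group and the ketene unit share C6, and O9, C1, C6 and C5 make a four-atom chain: double bond, single bond, double bond. The other partner, `[O:4]=[C:7]1CCC1`, is cyclobutanone, a four-membered carbon ring with one ketone group. C7 is its carbonyl carbon, O4 is its oxygen, and a methylene group stands on each side of C7.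

Now the other end. The product `C[C:1]1=[C:6](c2cccnc2)[C:5](=[O:2])[O:4][C:7]2(CCC2)[O:9]1` has a six-membered ring with two ring oxygens. Going round it: C1, C6, C5, O4, C7, O9, and back to C1. C7 is a spiro centre, bonded to both O4 and O9 and still holding its two methylene groups. C5 is an ester carbonyl carbon, carrying O2 and O4. C1 keeps the methyl group, C6 keeps the pyridine ring, and a double bond joins those two carbons. So the chain from the ketene partner supplies four ring atoms and the ketone group supplies the other two. Two new bonds are needed to get there: O9 has to bond to C7, and O4 has to bond to C5. The pyridine ring and the methyl group take part in neither. What I want from the calculation is the height of the saddle point of this one step.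

Each number in a solvent rests on single points at the gas-phase geometries, in electronic energy at B3LYP-D3(BJ)/def2-SVP, and is set against the gas phase; the barrier is counted from the complex of the two partners; up to 0.5 kcal/mol counts as about the same. Closing the ring through O9-C7 and C5-O4 comes with a barrier of 11.1 kcal/mol in the gas phase. With the conductor-like model, acetonitrile lowers the barrier by 0.6 kcal/mol; toluene lowers it by 0.3 kcal/mol: the second counts as about the same as in the gas phase. With SMD, acetonitrile lowers the barrier by 1.2 kcal/mol; toluene lowers it by 0.8 kcal/mol. The two continuum models part most for acetonitrile: SMD gives a barrier 0.6 kcal/mol lower than the conductor-like model. Charges are IAO charges. The labelled atoms are C1, C6, C5, O2 and O9 of the acetyl and ketene units and C7 and O4 of the ketone: O9-C7 and C5-O4 form, C1-C6 rises to a double bond, and O9-C1, C6-C5 and C7-O4 each drop to a single bond, while C5-O2 is drawn double on both sides. Signs aside, the labelled atoms bear about as much charge at the transition state as at the reactant end of the path. Take 100 steps computed alike whose labelled atoms bear about as much charge, signs aside, at the transition state: acetonitrile in the conductor-like model lowers the barrier in 47 of them, leaves it about the same in 35 and raises it in 18; this step is among the 47 with the lower barrier; in SMD acetonitrile lowers this step's barrier.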